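Look at the reactant, `C[S@:2](=[O:6])[C@@:5]1(C2CC2)CCCC[CH2:9]1`, and start with what you can read off it. What sits on C5? This ring carbon carries a cyclopropyl group and the sulfur S2, and it bears no hydrogen. And next to it? C9 is a ring methylene, and H9 is one of its two hydrogens. S2 bears a methyl group and O6, drawn with a double bond, and its configuration is drawn as defined. Now write the whole step out: `C[S@:2](=[O:6])[C@@:5]1(C2CC2)CCCC[CH2:9]1>>C[S:2][OH:6].C1CC[CH:9]=[C:5](C2CC2)C1`. As drawn, from left to right, this step is a sulfoxide syn elimination.

What do you find on the right? Count the molecules: one on the left, two on the right. One product is methanesulfenic acid, `C[S:2][OH:6]`, a chain that runs from the methyl carbon through S2 and O6 to H9. The other is a cyclohexene carrying a cyclopropyl group on C5, `[CH:9]1=[C:5](C2CC2)CCCC1`. Which bond is new? H9-O6 forms. Which are gone? H9-C9 breaks, and C5-S2 breaks. C9-C5 rises to a double bond, and C9 keeps one hydrogen in the product. The sulfur-oxygen bond is drawn double in the reactant and single in the acid. Neither product has a stereocentre as drawn.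

Everything here is at B3LYP-D3(BJ)/def2-SVP in the gas phase, the geometries and harmonic frequencies too; the class is one in which one molecule becomes two; the two reaction energies told here are taken between the separate, relaxed molecules of the two sides, as the product side's energy less the reactant side's; 298.15 K, every species an ideal gas at 1 atm. The electronic reaction energy of this step, 10.1 kcal/mol, becomes -6.8 kcal/mol in free energy: the correction amounts to -16.9 kcal/mol. By itself the entropy term is -14.7 kcal/mol: each of the two products has translation and rotation of its own, where the one reactant had a single share; the rest of the correction, -2.2 kcal/mol, is zero-point energy and thermal enthalpy. Taking every class together, over 8,144 computed steps in which one molecule becomes two, none larger than 24 non-hydrogen atoms, the middle one of the corrections is -15.1 kcal/mol; four in five stay between -17.1 kcal/mol and -13.3 kcal/mol; a step of an unknown class can go by this: take 15.1 kcal/mol off its electronic reaction energy, give or take 2.0 kcal/mol. That margin comes from the steps counted, most of which lose a small molecule, and does not hold for every class: many steps that split a molecule take off about 18 kcal/mol. Set apart as this class, 93 counted steps show a median correction of -15.5 kcal/mol, with -17.1 kcal/mol to -14.4 kcal/mol for four in five; this step lies inside that range. With the class known, take 15.5 kcal/mol off a further step's electronic reaction energy to get the one in free energy, with a margin of 1.6 kcal/mol, that range's farthest reach from its median; it is the correction's spread that the margin measures: how accurate the reaction energy is at this level is another matter. For this step the coarser estimate is -5.0 kcal/mol, the computed value -6.8 kcal/mol: 1.8 kcal/mol away, inside the coarser rule's margin of 2.0 kcal/mol. The class's rule, worked likewise: 10.1 kcal/mol less 15.5 kcal/mol gives -5.4 kcal/mol, 1.4 kcal/mol from the computed -6.8 kcal/mol, inside the class's margin of 1.6 kcal/mol; of the two the class's rule lands nearer.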